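How far can the median barrier of a class stand in for the barrier of one of its members? The case taken up here is `C=C(/[CH:7]=[CH:4]\O)[N:3](C)N>>C=C1[CH-:7][C@@H:4](O)[N@+:3]1(C)N`. The reactant `C=C(/[CH:7]=[CH:4]\O)[N:3](C)N` is an open chain. N3 bears a methyl group and an amino group, and it is bonded to a carbon that carries a terminal methylene group and the carbon C7. C7 is drawn with a double bond to C4, and C4 carries the hydroxyl group. In the product `C=C1[CH-:7][C@@H:4](O)[N@+:3]1(C)N` N3 is bonded to C4 as well, so a ring of four atoms has closed: N3, C4, C7 and the carbon with the methylene group. One bond forms, N3-C4, and the drawings show nothing that breaks. N3 now has four substituents and a formal positive charge, and C7 is drawn with a formal negative charge. C4-C7 drops to a single bond. At the saddle point the reacting atoms form a ring of four atoms.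

Among which reactions does this one belong, and by what are they grouped? What makes these reactions one class: N3-C4 forms, and C4-C7 changes its bond order; one reactant molecule; the RGD1 data set, computed anew at B3LYP-D3(BJ)/def2-SVP. Nothing else is shared by rule. The numbers of the class are counted over 33 of the reactions of this class from the RGD1 data set that we have computed anew, drawn by lot, each with a path of our own that joins its two ends.

Energies now enter, and their convention comes ahead of them: barriers are counted from the minimum at the reactant end of the path; unless something else is named they are given in electronic energy, in the gas phase, at ωB97M-V/def2-TZVP//B3LYP-D3(BJ)/def2-SVP. How close does a median of the other members come to a member that has been set aside? Counted over the card's reactions, the test yields a mean absolute error of 12.5 kcal/mol for the card's own estimate of the barrier in electronic energy (the median of the other members), each member left out in turn. A second count asks how often the estimate lands close by: for 9% of the members the left-out estimate lies within two kcal/mol of the calculated barrier.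

Where does the class itself lie? The anchor is a median barrier of the class of 62.9 kcal/mol in electronic energy above the minimum at the reactant end of the path. The upper end of the spread is marked by a 90th-percentile barrier of the class of 87.7 kcal/mol, and the energy change across the path by a median reaction energy of the class of 52.7 kcal/mol in electronic energy.

What does the card say for the ring closure of N3 onto C4 treated here? For this reaction, the class card's estimate of 64.0 kcal/mol for the barrier in electronic energy above the minimum at the reactant end of the path at ωB97M-V/def2-TZVP//B3LYP-D3(BJ)/def2-SVP in the gas phase, made without this reaction, came out 5.0 kcal/mol too high. The number against which that estimate is held is the reaction's own: the path through the saddle point has a 59.0 kcal/mol barrier in electronic energy above the minimum at the reactant end of the path at ωB97M-V/def2-TZVP//B3LYP-D3(BJ)/def2-SVP in the gas phase. The product with its two formal charges lies at a reaction energy of 46.3 kcal/mol in electronic energy between the minima at the two ends of the path at ωB97M-V/def2-TZVP//B3LYP-D3(BJ)/def2-SVP in the gas phase. As for the place of the saddle point on the path, this is a central transition state.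

The same question can be put to a length. How long is the new bond at the saddle points of the class? The card has a median N3-C4 length of 1.84 Å at the transition states of the class and a 10th-percentile N3-C4 length of 1.74 Å. The optimised saddle point of this reaction has N3-C4 at 1.98 Å at the transition state. Held against that length, the class card's estimate of 1.84 Å for N3-C4 at the transition state, made without this reaction, came out 0.14 Å too short.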